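`COC(OC)[C@@:2]1(C)[CH2:1][C:7](=O)[O:5]1`

A methyl group and a dimethoxymethyl group sit on C2, which carries no hydrogen, while the neighbouring ring carbon C1 is a methylene and C7 is a carbonyl carbon, joined to the ring oxygen O5; the step as drawn is `COC(OC)[C@@:2]1(C)[CH2:1][C:7](=O)[O:5]1>>COC(OC)[C:2](C)=[CH2:1].O=[C:7]=[O:5]`. The step drawn here, read from left to right, is a loss of carbon dioxide from a beta-lactone ([2+2] cycloreversion to an alkene). The reactant, `COC(OC)[C@@:2]1(C)[CH2:1][C:7](=O)[O:5]1`, holds one ring of four atoms, three of them carbon and one oxygen. On the product side stand two separate molecules. One, `[CH2:1]=[C:2](C)C(OC)OC`, is an alkene that keeps the methyl group and the dimethoxymethyl group on C2 and ends in the methylene carbon C1. The other, `O=[C:7]=[O:5]`, is carbon dioxide, built from C7, O5 and the carbonyl oxygen of the reactant. Two ring bonds break: C1-C7 and C2-O5. No pair of atoms is joined on the product side that was unjoined in the reactant; what is new lies between atoms that are already neighbours. C1-C2 rises to a double bond. O5-C7 rises to a double bond as well, which gives C7 two double bonds to oxygen. C2 is drawn with a defined configuration in the reactant and is an alkene carbon in the product. The class is one in which one molecule becomes two; for both reaction energies the reactant side's energy is taken off the product side's: a difference between the separate, relaxed molecules of the two sides; the level is B3LYP-D3(BJ)/def2-SVP in the gas phase, for geometries and harmonic frequencies too; each species counts as an ideal gas at 1 atm, 298.15 K. For this step the calculation gives a reaction energy of -4.3 kcal/mol in electronic energy and of -18.4 kcal/mol in free energy: its correction is -14.1 kcal/mol. One molecule ends as two, so vibration has turned into free motion: the entropy term alone comes to -12.4 kcal/mol; the rest of the correction, -1.7 kcal/mol, is zero-point energy and thermal enthalpy. Class aside, over 8,144 computed steps in which one molecule becomes two, none larger than 24 non-hydrogen atoms, the correction has a median of -15.1 kcal/mol, and four in five lie between -17.1 kcal/mol and -13.3 kcal/mol; so a step of no known class is estimated by its electronic reaction energy less 15.1 kcal/mol, with 2.0 kcal/mol as the margin. The margin is too narrow for some kinds of splitting, though, which take off about 18 kcal/mol. In this one class 172 steps are counted: median correction -13.4 kcal/mol, four fifths of them between -14.3 kcal/mol and -13.1 kcal/mol; this step's own correction lies inside that range. For a further step of the class: take 13.4 kcal/mol off its electronic reaction energy to obtain the one in free energy; margin 0.9 kcal/mol (how far that range reaches from its median); what the margin covers is the correction's spread, not the error of a reaction energy. For this step the coarser estimate is -19.4 kcal/mol, the computed value -18.4 kcal/mol: 1.0 kcal/mol away, inside the coarser rule's margin of 2.0 kcal/mol. By the class's median, -4.3 kcal/mol less 13.4 kcal/mol, the estimate for this step is -17.7 kcal/mol: a gap of 0.7 kcal/mol to the computed -18.4 kcal/mol, inside the class's margin of 0.9 kcal/mol; of the two the class's rule lands nearer.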